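What can be read off the drawing before any number is asked for? In the reactant `C=CC(C)(N)[C:6](N)=[O:4]` the carbonyl carbon C6 carries an amino group, the doubly bonded oxygen O4, and a quaternary carbon. That neighbour bears a vinyl group, a methyl group and a second amino group. The partner is dihydrogen, `[H][H]`. In the product `C=CC(C)(N)[CH:6](N)[OH:4]` the carbon C6 holds a hydrogen and a hydroxyl group beside its amino group.

Which bonds have to change? C6-Ha forms and O4-Hb forms, while Hb-Ha breaks. C6-O4 drops to a single bond. The four reacting atoms C6, O4, Hb and Ha make up a ring of four at the saddle point.

What would one say from the structures alone? The forecaster reasoned that a four-centre addition of dihydrogen should cost a great deal, since the bond between the two hydrogens was thought to be strong. The forecaster argued that the amino group on C6 would donate its lone pair into the carbonyl group, and that this should make C6 a poorer taker of a hydride-like hydrogen. In the forecaster's view the substituted neighbouring carbon would push the barrier upward too. The forecaster thought that oxygen would take a protic hydrogen readily, so that the bond to oxygen should be the further along of the two new bonds. It reasoned that the oxygen-hydrogen distance should stand close to its final value, and that the carbon-hydrogen distance would remain longer.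

The thing to know now is the geometry. How long are the three bonds to hydrogen at the saddle point? The calculation gives lengths of 2.15 Å for C6-Ha and 1.07 Å for O4-Hb and 1.36 Å for Hb-Ha at the transition state. On the bond to carbon: the forecast of 1.50 Å for C6-Ha was 0.65 Å too short. On the bond to oxygen: the forecast of 1.18 Å for O4-Hb was 0.11 Å too long, which counts as a hit.

A length alone does not say how far a bond has changed, and for that a scale has to be fixed: charges are IAO charges and bond orders are Wiberg bond orders in the IAO basis, at B3LYP-D3(BJ)/def2-SVP on the data set's geometries. On the two new bonds: C6-Ha stands at 17% of its change in bond order at the transition state, and O4-Hb stands at 66% of its change in bond order. For the bond that breaks, Hb-Ha stands at 76% of its change in bond order. Setting the two new bonds side by side: the blind forecast that O4-Hb would be further along than C6-Ha at the transition state holds: O4-Hb is further along than C6-Ha at the transition state. And the carbonyl bond itself? The calculation gives a bond order of 1.21 for C6-O4 at the transition state.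

Is the hydrogen molecule split evenly or into unlike parts? The charges speak to that: the calculation puts -0.51 e on Ha and 0.31 e on Hb. The two heavy atoms of the ring carry -0.50 e on O4 and 0.47 e on C6.

Where does the saddle point stand between the two sides? By the calculation, on average the three forming and breaking bonds stand at 53% of their change in bond order, and the transition state is central.

Only now does the height come into question, and a convention has to be stated for it: barriers are counted from the separate reactants, each as the data set optimised it on its own; unless something else is named they are given in electronic energy, in the gas phase, at B3LYP-D3/TZVP. The energies are the RGD1 data set's own, at B3LYP-D3/TZVP; the set assigned the saddle point to this reaction with a trained classifier and reports no path followed from it at a DFT level; bond orders and charges are ours, at B3LYP-D3(BJ)/def2-SVP on the data set's geometries. How high is the climb? The calculation gives a barrier in electronic energy at B3LYP-D3/TZVP in the gas phase (above the separate reactants, each as the data set optimised it on its own) that comes to 70.8 kcal/mol. On that height: the blind forecast of 86.0 kcal/mol for the barrier in electronic energy at B3LYP-D3/TZVP in the gas phase (above the separate reactants, each as the data set optimised it on its own) was 15.2 kcal/mol too high. How do the two sides compare? The calculation gives a reaction energy in electronic energy at B3LYP-D3/TZVP in the gas phase (between the molecules of the two sides, each as the data set optimised it on its own) that comes to -3.8 kcal/mol. What does the way back cost? For the reverse reaction the calculation gives a reverse barrier in electronic energy at B3LYP-D3/TZVP in the gas phase (above the product as the data set optimised it on its own) that comes to 74.7 kcal/mol.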